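Follow the rearrangement `C/[CH:5]=[CH:2]/[C:1](=O)[CH2:7]N>>C[CH:5]([CH:2]=[C:1]=O)[CH2:7]N` along its path and state where its transition state lies, how high it stands and how the changing bonds are spaced along the path.

At the reactant end of the path the molecule is an open chain, and it helps to read it atom by atom. A methyl group sits on C5. C5 is joined by a double bond to C2, and C2 carries one hydrogen. C2 is joined by a single bond to the carbonyl carbon C1. C1 holds the oxygen and, on its other side, the methylene carbon C7, and C7 carries the amino group.

The product side of the drawing reads differently. C5 now holds the methyl group, C2 and C7, and C7 has kept its amino group. C1 has lost its bond to the methylene carbon and stands between C2 and the oxygen, with a double bond on each side, which makes the product a ketene.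

Setting the two drawings side by side gives four bonds to follow. C7-C5 forms. C7-C1 breaks. C1-C2 rises to a double bond. C2-C5 drops to a single bond. The methylene carbon with its amino group has changed partners, and the oxygen stays on C1 throughout. In the calculation, the reacting atoms C1, C2, C5 and C7 form a ring of four atoms at the transition state.

That leaves three open matters. Where on the path does the transition state lie? How high does it stand? Do C7-C5 and C7-C1 change together or one after the other?

Two conventions are needed for the answer. Unless something else is named, an energy here is an electronic energy at B3LYP-D3(BJ)/def2-SVP in the gas phase, and a barrier is counted from the minimum at the reactant end of the path. Bond orders are Wiberg bond orders in the IAO basis.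

The atom to watch along the path is C7, with its distances to its old partner C1 and its new partner C5. 25% into the stretch of the path in which the bonds change, the electronic energy at B3LYP-D3(BJ)/def2-SVP in the gas phase stands at 65.0 kcal/mol above the minimum at the reactant end of the path; C7-C5 is 2.39 Å long (bond order 0.05), C7-C1 is 1.98 Å long (0.72).

Next in view is the top of the climb, the saddle point between the two ends. The transition state lies at 45% of the stretch of the path in which the bonds change. As for its character, judged by how far the bond changes have come, the transition state is central. Its height comes out as a barrier of 79.8 kcal/mol in electronic energy above the minimum at the reactant end of the path at B3LYP-D3(BJ)/def2-SVP in the gas phase. Beside it stands a barrier of 84.0 kcal/mol in electronic energy above the minimum at the reactant end of the path at ωB97M-V/def2-TZVP//B3LYP-D3(BJ)/def2-SVP in the gas phase.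

The matter of sequence is answered by the midpoint of each of the two bonds at C7. C7-C5 reaches half of its change at 52% of the stretch of the path in which the bonds change, and C7-C1 reaches half of its change at 40% of that stretch. How many stages does the whole path have? The path has a single stage.

What remains to look at is the close of the stretch in which the bonds change, with the same two distances at C7 and the energy there. 100% into the stretch of the path in which the bonds change, the electronic energy at B3LYP-D3(BJ)/def2-SVP in the gas phase stands at 33.2 kcal/mol above the minimum at the reactant end of the path; C7-C5 is 1.80 Å long (bond order 0.91), C7-C1 is 2.55 Å long (0.01). The point at 100% of that stretch is not the path's end: its energy stands 26.4 kcal/mol above the minimum at the product end of the path. The calculation gives a 6.8 kcal/mol reaction energy in electronic energy between the minima at the two ends of the path at B3LYP-D3(BJ)/def2-SVP in the gas phase.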